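Look first at what sits on the reacting atoms in `CC(=O)[C:6](C)=[N+:4]=[N-:5].CCC[C:1]#[C:7]C>>CCC[C:1]1=[C:7](C)[C@:6](C)(C(C)=O)[N:4]=[N:5]1`. In the diazo compound, C6 carries a methyl group and an acetyl group and is bound to N4, with N5 as the terminal nitrogen. On the alkyne, C7 carries a methyl group and C1 carries a propyl group, so neither alkyne carbon has a hydrogen on it. As drawn, from left to right, this step is a 1,3-dipolar cycloaddition of a diazo compound to an alkyne.

As drawn, two bonds form: C6-C7 joins the diazo carbon to the methyl-bearing alkyne carbon, and N5-C1 joins the terminal nitrogen to the propyl-bearing one. The product as drawn holds a ring of five atoms. C6-N4 is drawn double in the diazo compound and single in the product, and C7-C1 is drawn triple in the alkyne and double in the product. C6 keeps its methyl and acetyl groups and becomes a ring carbon with four non-hydrogen neighbours. The propyl group ends up on the ring carbon bound to N5.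

Now for the calculation. What follows is electronic energy at B3LYP-D3(BJ)/def2-SVP in the gas phase, with each barrier counted from the complex of the two partners, wherever nothing else is named. For the bonds, by bond order is meant the Wiberg bond order in the IAO basis.

Look at the pairs C6 with C7 and N5 with C1: once 2% of the stretch of the path in which the bonds change lies behind, the electronic energy at B3LYP-D3(BJ)/def2-SVP in the gas phase has come to 14.1 kcal/mol above the complex of the two partners; C6-C7 measures 2.67 Å (bond order 0.05), N5-C1 measures 2.51 Å (0.06).

Where does the transition state lie? The transition state is reached at 34% of the stretch of the path in which the bonds change.

How high is it? The climb comes out as a barrier of 22.2 kcal/mol in electronic energy above the complex of the two partners at B3LYP-D3(BJ)/def2-SVP in the gas phase. Beside it stands a barrier of 24.1 kcal/mol in electronic energy above the complex of the two partners at ωB97M-V/def2-TZVP//B3LYP-D3(BJ)/def2-SVP in the gas phase. The acetyl group on C6 stands s-trans at the transition state: its oxygen lies on the side of its bond to C6 away from the double bond C6-N4.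

How far have the two forming bonds come at that saddle point? At the transition state the two forming bonds stand, on average, at 28% of their change in bond order; under 40% counts as early and over 60% as late, so it is early; the per cent of the stretch measures something else, the place on the way.

Is one of the two further along there? N5-C1 and C6-C7 are about equally far along at the transition state.

And over the whole stretch, do C6-C7 and N5-C1 change together or one after the other? Along the path C6-C7 and N5-C1 change together. Taking each bond on its own, C6-C7 has made half of its change by 51% of the stretch of the path in which the bonds change, and N5-C1 has made half of its change by 53% of that stretch. Along the path the bonds change in one stage.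

Look again at C6-C7 and N5-C1: once 99% of the stretch of the path in which the bonds change lies behind, the electronic energy at B3LYP-D3(BJ)/def2-SVP in the gas phase has come to 26.0 kcal/mol below the complex of the two partners; C6-C7 measures 1.59 Å (bond order 0.94), N5-C1 measures 1.52 Å (1.01).

The path goes on beyond the point at 99% of that stretch: the energy there is still 10.9 kcal/mol above the minimum at the product end of the path. In the calculation the step has a reaction energy that comes to -36.9 kcal/mol in electronic energy between the minima at the two ends of the path at B3LYP-D3(BJ)/def2-SVP in the gas phase.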